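In the amine borane `[BH3-:3][NH3+:8]`, B3 bears three hydrogens, H3 among them, and carries a formal negative charge; N8, bonded to B3, bears three hydrogens, H8 among them, and carries a formal positive charge. In the aldehyde `Fc1cc(F)cc([CH:9]=[O:2])c1`, C9 bears one hydrogen, the double bond to O2 and a benzene ring, whose two fluorine atoms both stand meta to the ring carbon attached to C9. The product side holds the aminoborane `[BH2:3][NH2:8]` and the alcohol `Fc1cc(F)cc([CH2:9][OH:2])c1`. As drawn, from left to right, this step is a transfer of two hydrogens from an amine borane to a carbonyl group. H3 passes from B3 to C9, and H8 passes from N8 to O2. The new bonds on the product side are H3-C9 and H8-O2; the bonds gone from the left side are B3-H3 and H8-N8. C9-O2 drops to a single bond. In the alcohol, C9 bears two hydrogens, the former H3 and the one it had as the aldehyde carbon, and O2 bears the former H8. In the aminoborane, B3 and N8 each bear two hydrogens, and neither atom carries a formal charge as drawn. The geometries come from B3LYP-D3(BJ)/def2-SVP and stay the same at both levels; each reaction energy is taken between the separate, relaxed molecules of the two sides; electronic energies in the gas phase are used throughout. From M06-2X/def2-TZVP to ωB97M-V/def2-TZVP this step's reaction energy goes from -24.4 kcal/mol to -22.2 kcal/mol; the shift is +2.2 kcal/mol. Over 296 counted steps of this class, the median shift is +2.3 kcal/mol, with eight of ten between +2.0 kcal/mol and +2.7 kcal/mol; this step is among those counted and lies inside that span. Given a further step of the class, the reaction energy at ωB97M-V/def2-TZVP is estimated as the one at M06-2X/def2-TZVP plus 2.3 kcal/mol, give or take 0.4 kcal/mol, as far as that span reaches from the median; what the margin covers is the shift's spread among the counted steps, not the error of either level. Worked on this step, -24.4 kcal/mol plus 2.3 kcal/mol makes -22.1 kcal/mol; the calculation at ωB97M-V/def2-TZVP has -22.2 kcal/mol; the two values lie 0.1 kcal/mol apart, inside the margin.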